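Student: I have this ring closure drawn in front of me, but how do I think it through from the structures?

Tutor: Which bond moves first on the way to the ring, and how high is the pass that leads there? Look at the drawing: `Cl[C:4]#[N+:7][O-:5].C[C:3](c1ncco1)=[S:1]>>C[C@:3]1(c2ncco2)[O:5][N:7]=[C:4](Cl)[S:1]1`. As drawn, from left to right, this step is a 1,3-dipolar cycloaddition of a nitrile oxide to a thiocarbonyl group. Partner A is `[O-:5][N+:7]#[C:4]Cl`, which bears C4, O5 and N7, and partner B is `C[C:3](=[S:1])c1ncco1`, which bears S1 and C3.

In partner A, C4 carries the chlorine and is drawn with a triple bond to N7, and N7 carries O5; the formal plus stands on N7 and the formal minus on O5. In partner B, C3 is doubly bonded to S1 and carries a methyl group and a ring of carbon, nitrogen and oxygen atoms. Two bonds form, C4-S1 and O5-C3, so a ring closes. S1-C3 drops to a single bond, and C4-N7 is drawn as a double bond in the product.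

That leaves several questions. How far has each new bond come at the saddle point? Do the bonds change in a single sweep, or does the path pause on the way? Which partner gives electrons, and what does the change of shape cost?

Take the saddle point, where the reacting atoms form a ring of five atoms. Its optimised structure has lengths of 2.47 Å for C4-S1 and 2.57 Å for O5-C3 at the transition state. The path ends with a C4-S1 distance of 1.77 Å at the product end of the path and an O5-C3 distance of 1.45 Å.

To say how far each bond has come, we need a measure: by bond order is meant the Wiberg bond order in the IAO basis, by charge the IAO charge, at B3LYP-D3(BJ)/def2-SVP. C4-S1 has made 23% of its change in bond order at the transition state, and O5-C3 has made 13% of its change in bond order. The two forming bonds have made 18% of their change in bond order on average, and the transition state is early. Among the bonds already drawn, the saddle point holds a C4-N7 bond order of 2.09 at the transition state, an S1-C3 bond order of 1.58 and an O5-N7 bond order of 1.42.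

Now the sequence you are after. Along the path C4-S1 changes before O5-C3, and along the path the bonds change in one stage.

Which partner gives electrons? The frontier orbitals offer one view: The gap from the HOMO of partner A to the LUMO of partner B at B3LYP-D3(BJ)/def2-SVP, 4.4 eV, is smaller than the gap from the HOMO of partner B to the LUMO of partner A at B3LYP-D3(BJ)/def2-SVP, 5.7 eV. The saddle point itself carries a net charge of -0.01 e on partner A at the transition state and a net charge of 0.01 e on partner B at the transition state.

What does it cost to bend each partner into shape? What follows is electronic energy at PBE0-D3(BJ)/def2-TZVP on geometries from B3LYP-D3(BJ)/def2-SVP in the gas phase wherever nothing else is named, with each barrier counted from the complex of the two partners. The electronic distortion energy of partner A at B3LYP-D3(BJ)/def2-SVP in the gas phase, 8.1 kcal/mol, is larger than that of partner B, 1.2 kcal/mol. Once bent, the two partners meet with an electronic interaction energy of -12.1 kcal/mol between the two distorted partners at the transition state at B3LYP-D3(BJ)/def2-SVP in the gas phase.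

How high is the pass, then? This step has a barrier in electronic energy above the complex of the two partners at PBE0-D3(BJ)/def2-TZVP//B3LYP-D3(BJ)/def2-SVP in the gas phase that comes to 4.5 kcal/mol. And where does the step end? The path closes with a -43.6 kcal/mol reaction energy in electronic energy between the minima at the two ends of the path at PBE0-D3(BJ)/def2-TZVP//B3LYP-D3(BJ)/def2-SVP in the gas phase.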